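`O=[C:3]1[CH2:7][C@@H:8](c2cccc(C(F)(F)F)c2)[O:6]1`

Groups on the reacting atoms first. C8 carries an aryl ring, one hydrogen and O6, and it is the one stereocentre of the drawing; the aryl ring bears a trifluoromethyl group meta to C8. C7, its neighbour, is a plain methylene with two hydrogens. C3 is the carbonyl carbon, bonded to its exocyclic oxygen, to C7 and to O6. The reaction as drawn is `O=[C:3]1[CH2:7][C@@H:8](c2cccc(C(F)(F)F)c2)[O:6]1>>O=[C:3]=[CH2:7].FC(F)(F)c1cccc([CH:8]=[O:6])c1`. The step drawn here, read from left to right, is a [2+2] cycloreversion of a beta-lactone to a ketene and a carbonyl compound.

The reactant `O=[C:3]1[CH2:7][C@@H:8](c2cccc(C(F)(F)F)c2)[O:6]1` is a lactone with a four-membered ring in which C3 and O6 make up the ester link. Two bonds break, C7-C8 and O6-C3, and they are opposite edges of that ring. One fragment holds C3 and C7, the other C8 and O6. No atom in the reactant or the products carries a formal charge. C7-C3 rises to a double bond, and with the carbonyl group on C3 that gives the ketene `[CH2:7]=[C:3]=O`, a cumulated chain of two carbons and oxygen with a methylene end at C7. C8-O6 rises to a double bond, and that gives the aldehyde `[O:6]=[CH:8]c1cccc(C(F)(F)F)c1`, with C8 as the formyl carbon bearing the aryl ring directly, and the stereocentre of the reactant is gone.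

Every barrier is taken from the reactant at its lowest located minimum; one level serves throughout, B3LYP-D3(BJ)/def2-SVP, and the energies are electronic; the structures are the gas-phase ones throughout, and a solvent model is laid on them in single-point calculations. This step's barrier is 46.4 kcal/mol in a conductor-like polarizable continuum model of acetonitrile and 47.0 kcal/mol in the SMD (solvation model based on density) continuum model of acetonitrile; that makes a shift of +0.6 kcal/mol. In the class as counted, 167 steps, the barrier shifts by a median of +0.5 kcal/mol, in eight of ten steps by +0.3 kcal/mol to +0.8 kcal/mol; this step is one of the counted; it lies within that span. When a further step of the class is taken up, to get the barrier in the SMD model of acetonitrile, add 0.5 kcal/mol to the one in the conductor-like model of acetonitrile, the margin being 0.3 kcal/mol, the span's greatest distance from the median; the margin speaks of the shift alone and leaves open whether either model is right; the margin of this class is larger than half of its median shift (0.3 kcal/mol against 0.5 kcal/mol): in eight of ten counted steps the barrier shifts the same way, by +0.3 kcal/mol at one end and +0.8 kcal/mol at the other. Taking this step as the case, 46.4 kcal/mol plus 0.5 kcal/mol is 46.9 kcal/mol; in the SMD model of acetonitrile the calculation finds 47.0 kcal/mol, and that leaves 0.1 kcal/mol, inside the margin; with nothing added the gap would be 0.6 kcal/mol. On the same geometries the more reliable ωB97M-V/def2-TZVP puts this step's gas-phase barrier 7.2 kcal/mol higher than B3LYP-D3(BJ)/def2-SVP does.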